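`C[N+:8](C)([O-:7])[CH2:9][C:5]#[C:4]c1cccc(Cl)c1`

On the nitrogen N8 of `C[N+:8](C)([O-:7])[CH2:9][C:5]#[C:4]c1cccc(Cl)c1` sit two methyl groups, the oxygen O7 and the methylene carbon C9; N8 carries a formal positive charge and O7 a formal negative one. Next to C9 stands the alkyne carbon C5, whose triple bond joins it to C4, and C4 bears a meta-chlorophenyl ring. The drawn product is `C[N:8](C)[O:7][C:4](c1cccc(Cl)c1)=[C:5]=[CH2:9]`. As drawn, from left to right, this step is a [2,3] shift of propargylamine N-oxides to O-allenyl hydroxylamines.

The oxygen O7 and the aryl-bearing carbon C4 are the two ends of the new connection: C4-O7 forms. On the other side of the propargylic unit, C9-N8 breaks, and the methylene carbon C9 then has C5 as its only neighbour among the heavy atoms. C5-C9 rises to a double bond, and C4-C5 drops to a double bond. N8 and O7 carry no formal charge in the product, where N8 bears the two methyl groups and O7. C4 bears O7 and the meta-chlorophenyl ring, C5 is the central carbon of the allene, and C9 is its methylene end.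

The level is B3LYP-D3(BJ)/def2-SVP throughout, and the kind of energy is electronic; the zero of every barrier is the reactant at its lowest located minimum; every structure stays as optimised in the gas phase; a solvent model changes the energy alone. This step has a barrier of 16.4 kcal/mol in a conductor-like polarizable continuum model of acetonitrile and one of 14.8 kcal/mol in the SMD (solvation model based on density) continuum model of acetonitrile: the change of model shifts the barrier by -1.6 kcal/mol. In the class as counted, 36 steps, a median shift of -1.1 kcal/mol is found, and a span of -1.7 kcal/mol to -0.8 kcal/mol for eight of ten; this step is one of the counted; it lies within that span. Where a further step of this class comes in, the class's rule gives that step's barrier in the SMD model of acetonitrile as the one in the conductor-like model of acetonitrile less 1.1 kcal/mol, the margin being 0.6 kcal/mol (so far does the span reach from its median); the margin is as wide as the shift scatters in the class and says nothing of a model's accuracy; with 0.6 kcal/mol of margin on 1.1 kcal/mol, eight cases of ten share the sign of the shift, while its size runs from -1.7 kcal/mol to -0.8 kcal/mol: which way is settled, how far is not. Worked through for this step, 16.4 kcal/mol less 1.1 kcal/mol equals 15.3 kcal/mol; in the SMD model of acetonitrile the calculation finds 14.8 kcal/mol, so that 0.5 kcal/mol lies between the two, inside the margin; the barrier in the conductor-like model of acetonitrile, left as it is, lies 1.6 kcal/mol from the value computed in the SMD model of acetonitrile. On the same geometries the more reliable ωB97M-V/def2-TZVP puts this step's gas-phase barrier 9.5 kcal/mol higher than B3LYP-D3(BJ)/def2-SVP does.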